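`F[B-:9](F)([CH2:3][CH:2]=[CH2:6])[N+:8](Cc1ccc(Cl)cc1)=[CH2:7]`

Notes to self, reading the groups off the drawing. B9 carries two fluorines, an allyl group bound through C3, and N8. N8 carries a para-chlorobenzyl group and a double bond to C7, a methylene end with two hydrogens and no other substituent. Inside the allyl group, C3 is a methylene joined to C2, a carbon with one hydrogen, and C2 is double-bonded to C6, the methylene terminus. Formal charges on the left: minus on B9, plus on N8.

The step as drawn: `F[B-:9](F)([CH2:3][CH:2]=[CH2:6])[N+:8](Cc1ccc(Cl)cc1)=[CH2:7]>>F[B:9](F)[N:8](Cc1ccc(Cl)cc1)[CH2:7][CH2:6][CH:2]=[CH2:3]`

The step drawn here, read from left to right, is a transfer of the allyl group from boron to the imine carbon within the adduct of an allylborane with an imine, over a ring of six, giving an aminoborane.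

Now the bonds. C6-C7 forms, and C3-B9 breaks. C2-C3 rises to a double bond, C6-C2 drops to a single bond, and N8-C7 drops to a single bond. Worth noting for later: boron holds the allyl group at C3, whereas the new carbon-carbon bond is made at C6, the other end of that group. In the product, the chain on nitrogen runs C7, C6, C2, C3, four carbons long, with its double bond at the C2-C3 end. Boron there has three substituents, and the drawing shows no formal charges. At the saddle point in the calculation, the six reacting atoms B9, C3, C2, C6, C7 and N8 form a ring, boat in shape.

The geometries are those optimised in the gas phase, and a solvent model enters by single-point energies on them; one level serves throughout, B3LYP-D3(BJ)/def2-SVP, and the energies are electronic; barriers are heights above the reactant at its lowest located minimum.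

In the gas phase this step's barrier is 12.0 kcal/mol; in a conductor-like polarizable continuum model of toluene it is 13.4 kcal/mol, a shift of +1.4 kcal/mol with the change of medium.

Across the 192 steps counted in this class, eight of ten shifts lie from +0.6 kcal/mol to +1.8 kcal/mol, around a median of +1.1 kcal/mol; this step is one of the counted; it lies within that span.

As for a further step of this class, to get the barrier in the conductor-like model of toluene, add 1.1 kcal/mol to the one in the gas phase, the margin being 0.7 kcal/mol (so far does the span reach from its median); the margin speaks of the shift alone and leaves open whether the continuum model is right; the margin of this class is larger than half of its median shift (0.7 kcal/mol against 1.1 kcal/mol): in eight of ten counted steps the barrier shifts the same way, by +0.6 kcal/mol at one end and +1.8 kcal/mol at the other, so the class gives the direction and not the size.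

Worked through for this step, 12.0 kcal/mol plus 1.1 kcal/mol equals 13.1 kcal/mol; computed in the conductor-like model of toluene, the barrier is 13.4 kcal/mol; the gap, 0.3 kcal/mol, lies inside the margin; with nothing added the gap would be 1.4 kcal/mol.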